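Start with the groups at the reacting atoms in `CC(=O)[N-:3][N+:6](C)=[CH2:1].C1CC1[C:5]#[CH:4]>>CC(=O)[N:3]1[N:6](C)[CH2:1][C:5](C2CC2)=[CH:4]1`: an acetyl group sits on N3, a methyl group on N6, and a cyclopropyl group on C5. The step drawn here, read from left to right, is a 1,3-dipolar cycloaddition of an azomethine imine to an alkyne.

The azomethine imine, `[CH2:1]=[N+:6](C)[N-:3]C(C)=O`, offers a chain of three reacting atoms: N3, N6 and C1. N3 carries the negative formal charge and has just two neighbours, the carbonyl carbon of the acetyl group and N6. N6 carries the positive formal charge and has three neighbours: N3, the carbon of its methyl group, and C1, which it holds through a double bond. C1 is a plain methylene end, with two hydrogens and no substituent of any other kind.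

The alkyne, `[CH:4]#[C:5]C1CC1`, is a terminal one, and its two ends differ. C5 carries the cyclopropyl group, a three-membered carbon ring, and none of the bonds of that ring changes in this reaction. C4 carries a single hydrogen.

When I plan a reaction like this, the thing I look at is which end of the alkyne goes to which end of the chain. As drawn, the outer atoms of the chain, N3 and C1, each pick up one alkyne carbon, while N6 stays in the middle. C1-C5 forms, joining the methylene end to the carbon with the cyclopropyl group. N3-C4 forms, joining the acetyl-bearing nitrogen to the carbon with the hydrogen. C1-N6 drops to a single bond. C5-C4 drops to a double bond. The product, `CC(=O)N1C=C(C2CC2)CN1C`, has a new five-membered ring in which the two nitrogens are bonded to each other, and its formal charges have gone.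

In this class two molecules meet at the saddle point; level, geometries and harmonic frequencies: B3LYP-D3(BJ)/def2-SVP; ideal gases, 298.15 K, 1 atm each; barriers count from the separated molecules. The Gibbs free energy of activation is the electronic barrier plus the changes in zero-point energy and thermal enthalpy, plus the entropy term, which is minus the temperature times the change in entropy. In electronic energy 9.3 kcal/mol, in free energy 22.5 kcal/mol: this reaction's correction comes to +13.2 kcal/mol. Two molecules become one unit at the saddle point, so free motion turns into vibration: the entropy term alone comes to +12.6 kcal/mol. 54 reactions of the class are counted: their median correction is +13.2 kcal/mol, and four of five run from +11.7 kcal/mol to +15.0 kcal/mol; here it lies inside that range. What to try on a further reaction of the class: add 13.2 kcal/mol, allow a margin of 1.8 kcal/mol; at least four cases in five stayed inside that. For this reaction the sum is 22.5 kcal/mol, the computed barrier 22.5 kcal/mol: a gap of 0.0 kcal/mol, inside the margin.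

How often such an estimate holds was counted on some computed cases of the class; for further cases it may hold less often.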